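The bonds to be made and broken are read from the labelled reaction `C=CC[N+:4](=[CH2:8])[O-:1].C[C:9](C=O)=[CH2:6]>>C=CC[N:4]1[CH2:8][CH2:6][C@@:9](C)(C=O)[O:1]1`. As drawn, from left to right, this step is a 1,3-dipolar cycloaddition of a nitrone to an alkene. Two bonds are new on the product side, C8-C6 and O1-C9, and none breaks outright. The reactant `C=CC[N+:4](=[CH2:8])[O-:1]` is a nitrone: N4 carries the formal positive charge and an allyl group, a double bond joins it to the methylene carbon C8, and a single bond joins it to O1, which carries the formal negative charge. The reactant `[CH2:6]=[C:9](C)C=O` is methacrolein, whose alkene has the methylene end C6 and the substituted end C9; C9 bears a methyl group and a formyl group. C8-N4 drops to a single bond, and C6-C9 drops to a single bond. The product `C=CC[N:4]1[CH2:8][CH2:6][C@@:9](C)(C=O)[O:1]1` is an isoxazolidine, a saturated ring of five atoms in the order N4, C8, C6, C9, O1. The ring's nitrogen and oxygen are neighbours, and neither carries a formal charge. C9 now bears O1, C6, the methyl group and the formyl group, and it is a stereocentre with the configuration as drawn. All energies are electronic energies in the gas phase; each reaction energy is taken between the separate, relaxed molecules of the two sides; only the level of the energy changes: the geometries are those of B3LYP-D3(BJ)/def2-SVP. The reaction energy of this step is -29.4 kcal/mol at B3LYP-D3(BJ)/def2-SVP, -21.9 kcal/mol at B3LYP-D3(BJ)/def2-TZVP: the reaction energy shifts by +7.5 kcal/mol. For this class (482 counted steps), the shift has its median at +7.3 kcal/mol; +6.2 kcal/mol to +8.4 kcal/mol holds eight of ten; this step is among those counted and lies inside that span. For a further step of this class, add 7.3 kcal/mol to its reaction energy at B3LYP-D3(BJ)/def2-SVP to estimate the one at B3LYP-D3(BJ)/def2-TZVP; the margin is 1.1 kcal/mol, that span's farthest reach from its median; it is the shift's spread that the margin measures: how near either level comes to the true value is another matter. Applied to this step, the rule turns -29.4 kcal/mol into -22.1 kcal/mol (plus 7.3 kcal/mol), against -21.9 kcal/mol at B3LYP-D3(BJ)/def2-TZVP, 0.2 kcal/mol away, inside the margin. For steps of this kind the more reliable ωB97M-V/def2-TZVP puts the reaction energy about 12 kcal/mol lower than B3LYP-D3(BJ)/def2-TZVP does, which would make it about -34 kcal/mol for this step.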